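`[Cl:7][C:8][Cl:2].CCCC(C)(C)[C:6]#[CH:9]>>CCCC(C)(C)[C:6]1=[CH:9][C:8]1([Cl:7])[Cl:2]`

`[Cl:7][C:8][Cl:2].CC(C)(C(F)(F)F)[C:6]#[CH:9]>>CC(C)(C(F)(F)F)[C:6]1=[CH:9][C:8]1([Cl:7])[Cl:2]`

The pair shown is made of two reactions of a single class: from left to right as drawn, an addition of a singlet carbene to an alkyne (a cyclopropene forms) each time.

Both members start from the same carbene: one carbon, C8, carrying two chlorines, Cl7 and Cl2. Its partner in each case is a terminal alkyne, with the hydrogen on C9 and the triple bond running from C9 to C6. On the right-hand side of each reaction stands a single molecule with a three-membered ring. The atoms of that ring are C6, C9 and C8, and C8 carries both chlorines. Two bonds are new on that side, C8-C9 and C8-C6, the same two in both members. C9-C6, triple on the left-hand side, is double in the ring on the right-hand side. No pair of atoms bonded on the left-hand side comes apart. One group tells the two reactions apart: the propyl member has a propyl chain where the trifluoromethyl member has a trifluoromethyl group. In both members, on both sides, that group is attached to the carbon bonded to C6, a carbon that also carries two methyl groups. The group is two bonds away from C6, with that carbon in between.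

Lower means more negative or less positive, and a lower member is named only where the two differ by more than 1.0 kcal/mol; only the medium changes; the reaction energies stay electronic and at B3LYP-D3(BJ)/def2-SVP; both reaction energies are defined alike: the difference between the separate, relaxed molecules of the two sides, with the left-hand side subtracted; the structures of reactants and products were optimised once, in the gas phase, and both media use them.

The propyl member's reaction energy in the gas phase amounts to -75.6 kcal/mol, the trifluoromethyl member's to -74.4 kcal/mol; the two differ by 1.2 kcal/mol, with the propyl member the lower.

The propyl member has a reaction energy of -75.1 kcal/mol in a conductor-like polarizable continuum model of toluene, the trifluoromethyl member one of -73.8 kcal/mol: the propyl member is lower in reaction energy by 1.3 kcal/mol.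

The difference, the trifluoromethyl member's reaction energy less the propyl member's, is what a formal exchange would cost or give: the trifluoromethyl member's reaction forwards together with the propyl member's backwards.

From the gas phase to the conductor-like model of toluene, +0.5 kcal/mol is the shift of the propyl member's reaction energy and +0.6 kcal/mol that of the trifluoromethyl member's; the difference reads +1.2 kcal/mol in the gas phase and +1.3 kcal/mol in the conductor-like model of toluene and so changes by 0.1 kcal/mol.

From 135 reactions of this class 177 pairs were formed and counted: a pair's difference changes by a median of 0.2 kcal/mol, against 0.3 kcal/mol for a reaction energy alone, both as sizes; in eight pairs out of ten the change is 0.4 kcal/mol or less; 79 pairs can be ranked in the gas phase, and in the conductor-like model of toluene the ranking is unchanged in 72, reversed in none and lost, as too close, in 7; this pair was itself counted.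

For a pair of the class that was not counted, the difference in the gas phase serves as the estimate in the conductor-like model of toluene, to within 0.4 kcal/mol eight times out of ten; the ranking is kept in 72 of 79 ranked pairs; single reaction energies are shifted more, but less than twice as much: 0.3 kcal/mol against 0.2 kcal/mol in the median; the counts compare one setting with the other and give no verdict on the continuum model.

In this pair the difference changes by 0.1 kcal/mol, within the rule's 0.4 kcal/mol; the ranking is the same both times: the propyl member lies lower in the gas phase and in the conductor-like model of toluene.

How often such an estimate holds was counted on some computed cases of the class; for further cases it may hold less often.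

The gas-phase reaction energies are better taken from ωB97M-V/def2-TZVP, which on the same geometries gives -69.2 kcal/mol for the propyl member and -68.4 kcal/mol for the trifluoromethyl member.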